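`CC(C)O[C:2]1=[C:9](C(F)(F)F)[O:4][C:8](=[O:5])[C:3]1=[O:7]`

Which groups stand on the atoms that react? An isopropoxy group sits on C2 and a trifluoromethyl group on C9. C3 and C8 each carry a doubly bonded oxygen, O7 and O5. O4 links C9 to C8, and C8 is bonded to C3. The reactant has a five-membered ring.

The step as drawn is `CC(C)O[C:2]1=[C:9](C(F)(F)F)[O:4][C:8](=[O:5])[C:3]1=[O:7]>>CC(C)O[C:2]([C:9](C(F)(F)F)=[O:4])=[C:3]=[O:7].[C-:8]#[O+:5]`. As drawn, from left to right, this step is a loss of carbon monoxide from a furan-2,3-dione to an alpha-oxoketene.

What changes on paper? Two bonds break, O4-C8 and C8-C3, and no new bond forms between separate atoms. C8 and O5 leave as carbon monoxide, and C8-O5 rises to a triple bond. The other fragment keeps C2, C3, C9, O4 and O7 with both substituents. In it, O4-C9 rises to a double bond, C3-C2 rises to a double bond, and C2-C9 drops to a single bond. How far any of these has gone needs a measure, and the bond orders are of Wiberg's kind, in the IAO basis.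

The drawing leaves three things open: how high the path goes, where its top lies, and in which sequence the two bonds on C8 go. What could be expected from the structures alone? The forecaster reasoned that the bond between the two carbonyl carbons would be the weak one. It reasoned that stretching C8-C3 would begin to build the ketene at C3. It expected O4-C8 to go only afterwards. The forecaster pictured a single transition state on a path with two distinguishable stages. The forecaster judged that this transition state should be central because one bond would be essentially broken while the other would only be starting to go. The forecaster reasoned that the isopropoxy group on C2 would help the barrier and that the trifluoromethyl group on C9 would offset some of that help. It guessed a figure for the barrier.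

A sceptic wants each of these claims tested against the path itself, and that takes energies. What follows is electronic energy at B3LYP-D3(BJ)/def2-SVP in the gas phase wherever nothing else is named, with each barrier counted from the minimum at the reactant end of the path.

How far from C8 do O4 and C3 stand near the start of the stretch in which the bonds change, and what does that position cost? At 2% of the stretch of the path in which the bonds change the electronic energy at B3LYP-D3(BJ)/def2-SVP in the gas phase is 6.4 kcal/mol above the minimum at the reactant end of the path, with O4-C8 at 1.46 Å (bond order 0.89), C8-C3 at 1.60 Å (0.85).

Next comes the question of height. How high is the top of the path? The calculation gives a barrier of 30.4 kcal/mol in electronic energy above the minimum at the reactant end of the path at B3LYP-D3(BJ)/def2-SVP in the gas phase. Beside it stands a barrier of 30.2 kcal/mol in electronic energy above the minimum at the reactant end of the path at ωB97M-V/def2-TZVP//B3LYP-D3(BJ)/def2-SVP in the gas phase. On the height of the barrier, the blind forecast of 30.0 kcal/mol for the barrier in electronic energy above the minimum at the reactant end of the path at B3LYP-D3(BJ)/def2-SVP in the gas phase was 0.4 kcal/mol too low, which counts as a hit.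

A height alone gives no place on the path. So where does the top lie?

The transition state comes at 52% of the stretch of the path in which the bonds change. The blind forecast that the transition state would be central does not hold: judged by how far the bond changes have come, the transition state is late.

That still leaves the two bonds on C8, and they have to be examined one at a time. Does O4-C8 or C8-C3 give way sooner? O4-C8 is half changed at 21% of the stretch of the path in which the bonds change, and C8-C3 is half changed at 46% of that stretch. Concerning the sequence, the blind forecast that C8-C3 would change before O4-C8 along the path does not hold: along the path O4-C8 changes before C8-C3.

What does the saddle point itself say about the pair? At the transition state, C8-C3 is less advanced than O4-C8.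

Does the path fall into separate parts? As for its shape, the blind forecast that the path would run in two stages does not hold: the path has a single stage.

One check remains: what is left of the two bonds on C8 beyond the top, and what is the energy there? At 76% of the stretch of the path in which the bonds change the electronic energy at B3LYP-D3(BJ)/def2-SVP in the gas phase is 29.1 kcal/mol above the minimum at the reactant end of the path, with O4-C8 at 2.40 Å (bond order 0.09), C8-C3 at 2.41 Å (0.14). The point at 76% of that stretch is not the path's end: its energy stands 6.7 kcal/mol above the minimum at the product end of the path. For the whole step the calculation finds a reaction energy in electronic energy between the minima at the two ends of the path at B3LYP-D3(BJ)/def2-SVP in the gas phase that comes to 22.4 kcal/mol.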